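In `C[C+]([CH:4]=[CH2:3])[C:6](C(F)(F)F)=[CH2:9]>>CC1=[C:6](C(F)(F)F)[CH2:9][CH2:3][CH+:4]1` one bond has to be made, C3-C9, and no bond has to be broken outright. C3-C4 drops to a single bond, and C6-C9 drops to a single bond. The cationic carbon of the reactant carries a methyl group and two arms: C4 with its terminal C3, and C6, which bears the trifluoromethyl group and ends in the methylene C9. Joining the two chain ends gives a five-membered ring, in which the double bond stands between C6 and the carbon with the methyl group, and the formal charge is drawn on C4.

The step drawn here, read from left to right, is a 4 pi electrocyclic ring closure of a pentadienyl cation.

What stands between the two ends of this path, and how high is it? And is that height one number, or several, for one and the same saddle point? Any answer needs a kind of energy and a zero. The level is ωB97M-V/def2-TZVP//B3LYP-D3(BJ)/def2-SVP in the gas phase and the energies are given in electronic energy, unless something else is named; a barrier is counted from the minimum at the reactant end of the path. The calculation finds for this closure a barrier in electronic energy above the minimum at the reactant end of the path at ωB97M-V/def2-TZVP//B3LYP-D3(BJ)/def2-SVP in the gas phase that comes to 7.4 kcal/mol.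

What happens to that number when the structures stay as they are and only the method behind the energy changes? Keeping the structures of the saddle point and of the minima on both sides as B3LYP-D3(BJ)/def2-SVP gave them, the barrier in electronic energy above the minimum at the reactant end of the path in the gas phase is 8.3 kcal/mol at B3LYP-D3(BJ)/def2-SVP, 8.4 kcal/mol at B3LYP/6-31G(d), 8.7 kcal/mol at M06-2X/6-311+G(d,p) and 7.4 kcal/mol at ωB97M-V/def2-TZVP. One comparison starts from the level that supplied the geometries: going from B3LYP-D3(BJ)/def2-SVP to B3LYP/6-31G(d)//B3LYP-D3(BJ)/def2-SVP, in electronic energy in the gas phase, moves the barrier, counted from the minimum at the reactant end of the path, by 0.1 kcal/mol, which counts as about the same. The second comparison starts from that same place: going from B3LYP-D3(BJ)/def2-SVP to M06-2X/6-311+G(d,p)//B3LYP-D3(BJ)/def2-SVP, in electronic energy in the gas phase, moves the barrier, counted from the minimum at the reactant end of the path, by 0.4 kcal/mol, which counts as about the same.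

How does the barrier of this cation respond to a surrounding continuum? One solvent comes under two models. Going from the gas phase to a conductor-like polarizable continuum model of acetonitrile at B3LYP-D3(BJ)/def2-SVP, in electronic energy, lowers the barrier, counted from the minimum at the reactant end of the path, by 1.4 kcal/mol. In the other model of the same solvent, going from the gas phase to the SMD (solvation model based on density) continuum model of acetonitrile at B3LYP-D3(BJ)/def2-SVP, in electronic energy, lowers the barrier, counted from the minimum at the reactant end of the path, by 1.9 kcal/mol. A second solvent gets the same treatment. Going from the gas phase to a conductor-like polarizable continuum model of toluene at B3LYP-D3(BJ)/def2-SVP, in electronic energy, moves the barrier, counted from the minimum at the reactant end of the path, by 0.7 kcal/mol, which counts as about the same. In the other model of this solvent, going from the gas phase to the SMD (solvation model based on density) continuum model of toluene at B3LYP-D3(BJ)/def2-SVP, in electronic energy, lowers the barrier, counted from the minimum at the reactant end of the path, by 1.1 kcal/mol.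

Where does the step lead? The ring closure has a reaction energy in electronic energy between the minima at the two ends of the path at B3LYP-D3(BJ)/def2-SVP in the gas phase that comes to -19.1 kcal/mol. The ring closure shows a reaction energy in electronic energy between the minima at the two ends of the path at ωB97M-V/def2-TZVP//B3LYP-D3(BJ)/def2-SVP in the gas phase that comes to -21.1 kcal/mol.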